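What can be trusted before any calculation is the drawing: `CC(=O)[C:8]#[N+:6][S-:5].C[C:9](C)=[CH:2]CC#N>>CC(=O)[C:8]1=[N:6][S:5][C@H:2](CC#N)[C:9]1(C)C`. C8 carries an acetyl group and is joined to N6, which carries S5. C9 bears two methyl groups, and C2 bears one hydrogen and a cyanomethyl group. The new bonds are C8-C9 and S5-C2, C8-N6 drops from a triple to a double bond, and C9-C2 drops to a single bond. As drawn, from left to right, this step is a 1,3-dipolar cycloaddition of a nitrile sulfide to an alkene.

What does this step cost, and what does it release? From the structures the forecaster reasoned that a nitrile sulfide was a very reactive dipole, and that its intrinsic barrier should be low. It expected the two methyl groups on C9, the acetyl group on C8 and the cyanomethyl group on C2 to push that barrier upward. The forecaster thought that a weak alkene pi bond and a fragile dipole would give way to two sigma bonds. It expected the reaction to be strongly downhill, and it expected the two methyl groups to trim this only a little.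

A sceptic first asks what the word barrier is to mean. Unless something else is named, an energy here is an electronic energy at ωB97M-V/def2-TZVP on geometries from B3LYP-D3(BJ)/def2-SVP in the gas phase, and a barrier is counted from the separated molecules. On that footing the calculation gives a barrier of 8.0 kcal/mol in electronic energy above the separated molecules at ωB97M-V/def2-TZVP//B3LYP-D3(BJ)/def2-SVP in the gas phase. The blind forecast of 13.0 kcal/mol for the barrier in electronic energy above the separated molecules at ωB97M-V/def2-TZVP//B3LYP-D3(BJ)/def2-SVP in the gas phase was 5.0 kcal/mol too high.

Is a bare electronic energy the right quantity to quote? Zero-point energy is the vibrational energy that a molecule keeps even at the lowest possible temperature. With it included, the step faces a barrier of 9.2 kcal/mol in electronic energy with zero-point energy above the separated molecules at ωB97M-V/def2-TZVP//B3LYP-D3(BJ)/def2-SVP in the gas phase. Enthalpy comes next, and here the step has a barrier of 8.5 kcal/mol in enthalpy above the separated molecules at ωB97M-V/def2-TZVP//B3LYP-D3(BJ)/def2-SVP in the gas phase. What happens with free energy? The harmonic treatment yields a barrier of 23.9 kcal/mol in free energy (harmonic, 1 atm) above the separated molecules at ωB97M-V/def2-TZVP//B3LYP-D3(BJ)/def2-SVP in the gas phase. Can the low modes be trusted? Treated after Grimme, they yield a barrier of 23.9 kcal/mol in free energy (low modes after Grimme, 1 atm) above the separated molecules at ωB97M-V/def2-TZVP//B3LYP-D3(BJ)/def2-SVP in the gas phase. The standard state still has to be named. The harmonic figure for it is a barrier of 22.0 kcal/mol in free energy (harmonic, 1 M) above the separated molecules at ωB97M-V/def2-TZVP//B3LYP-D3(BJ)/def2-SVP in the gas phase. With Grimme's low modes the step has a barrier of 22.0 kcal/mol in free energy (low modes after Grimme, 1 M) above the separated molecules at ωB97M-V/def2-TZVP//B3LYP-D3(BJ)/def2-SVP in the gas phase.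

How far does the electronic figure depend on the method? On the geometries optimised at B3LYP-D3(BJ)/def2-SVP, the saddle point's and those of the minima on both sides, the barrier in electronic energy above the separated molecules in the gas phase comes to 2.8 kcal/mol at B3LYP-D3(BJ)/def2-SVP, 2.6 kcal/mol at PBE0-D3(BJ)/def2-SVP, 6.3 kcal/mol at PBE0-D3(BJ)/def2-TZVP, 9.4 kcal/mol at ωB97X-D/6-311+G(d,p) and 8.0 kcal/mol at ωB97M-V/def2-TZVP. What does each change against the level of the geometries? Going from B3LYP-D3(BJ)/def2-SVP to PBE0-D3(BJ)/def2-SVP//B3LYP-D3(BJ)/def2-SVP, in electronic energy in the gas phase, moves the barrier, counted from the separated molecules, by 0.2 kcal/mol, which counts as about the same. Next, going from B3LYP-D3(BJ)/def2-SVP to PBE0-D3(BJ)/def2-TZVP//B3LYP-D3(BJ)/def2-SVP, in electronic energy in the gas phase, raises the barrier, counted from the separated molecules, by 3.6 kcal/mol. Then, going from B3LYP-D3(BJ)/def2-SVP to ωB97X-D/6-311+G(d,p)//B3LYP-D3(BJ)/def2-SVP, in electronic energy in the gas phase, raises the barrier, counted from the separated molecules, by 6.6 kcal/mol.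

One question remains: what does a surrounding solvent do to the barrier? Going from the gas phase to a conductor-like polarizable continuum model of toluene at B3LYP-D3(BJ)/def2-SVP, in electronic energy, raises the barrier, counted from the separated molecules, by 2.1 kcal/mol, and going from the gas phase to the SMD (solvation model based on density) continuum model of toluene at B3LYP-D3(BJ)/def2-SVP, in electronic energy, raises the barrier, counted from the separated molecules, by 3.8 kcal/mol. Going from the gas phase to a conductor-like polarizable continuum model of acetonitrile at B3LYP-D3(BJ)/def2-SVP, in electronic energy, raises the barrier, counted from the separated molecules, by 3.8 kcal/mol, and going from the gas phase to the SMD (solvation model based on density) continuum model of acetonitrile at B3LYP-D3(BJ)/def2-SVP, in electronic energy, raises the barrier, counted from the separated molecules, by 4.8 kcal/mol.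

Where does the step lead? The path ends with a reaction energy in electronic energy between the minima at the two ends of the path at ωB97M-V/def2-TZVP//B3LYP-D3(BJ)/def2-SVP in the gas phase that comes to -46.0 kcal/mol. The geometries' own level has a reaction energy in electronic energy between the minima at the two ends of the path at B3LYP-D3(BJ)/def2-SVP in the gas phase that comes to -34.6 kcal/mol. The calculation also finds a reaction energy in electronic energy between the separate, relaxed molecules of the two sides at ωB97M-V/def2-TZVP//B3LYP-D3(BJ)/def2-SVP in the gas phase that comes to -56.9 kcal/mol. The blind forecast of -41.0 kcal/mol for the reaction energy in electronic energy between the separate, relaxed molecules of the two sides at ωB97M-V/def2-TZVP//B3LYP-D3(BJ)/def2-SVP in the gas phase was 15.9 kcal/mol too high.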